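The question is how high the barrier of this step stands and how its number moves with the level of theory. In `[CH:1]#[C:2]C1OCCO1`, the internal alkyne carbon C2 carries a five-membered ring with two oxygen atoms, attached through the ring carbon between those oxygens, while the terminal carbon C1 carries a hydrogen. In `[N-:8]=[N+:5]=[O:9]`, N5 stands in the middle of a three-atom chain, with N8 at one end and O9 at the other; N8 bears the negative formal charge and N5 the positive one. The step as drawn is `[N-:8]=[N+:5]=[O:9].C1COC([C:2]#[CH:1])O1>>C1COC([c:2]2[n:8][n:5][o:9][cH:1]2)O1`. The step drawn here, read from left to right, is a 1,3-dipolar cycloaddition of nitrous oxide to an alkyne. Two bonds form: O9-C1 at the terminal carbon and N8-C2 at the carbon with the ring substituent. The product is `[cH:1]1[o:9][n:5][n:8][c:2]1C1OCCO1`, in which C1 keeps its hydrogen. At the transition state the reacting atoms form a ring of five atoms.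

From these structures the forecaster judged nitrous oxide to be a poor dipole, very stable and weakly polarizable. It reasoned that its orbitals would lie far from those of an unactivated alkyne. It expected the oxygen end to form its carbon-oxygen bond reluctantly. The forecaster pictured a transition state with the linear dipole bent and the alkyne distorted, and it reasoned that the distortion cost would be large and the interaction gain small. The forecaster concluded that the climb from the complex would be a hard one for a cycloaddition. For the overall change, the forecaster expected two pi bonds to give way to two new sigma bonds in a new heterocycle. The forecaster reasoned that this trade would be clearly exothermic. It also expected the weak nitrogen-oxygen bond of the product ring and the loss of the stable dipole to temper the gain.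

Energies are given in electronic energy at ωB97M-V/def2-TZVP//B3LYP-D3(BJ)/def2-SVP in the gas phase and a barrier is counted from the complex of the two partners, unless something else is named. For this saddle point the calculation arrives at a 30.2 kcal/mol barrier at ωB97M-V/def2-TZVP//B3LYP-D3(BJ)/def2-SVP in the gas phase, in electronic energy, above the complex of the two partners. The blind forecast of 30.0 kcal/mol for the barrier in electronic energy above the complex of the two partners at ωB97M-V/def2-TZVP//B3LYP-D3(BJ)/def2-SVP in the gas phase turned out 0.2 kcal/mol too low, which counts as a hit.

The next question is what the level alone does to this number. One set of structures, the saddle point and the minima on both sides as optimised at B3LYP-D3(BJ)/def2-SVP, gives a barrier in electronic energy above the complex of the two partners in the gas phase of 26.1 kcal/mol at B3LYP-D3(BJ)/def2-SVP, 24.0 kcal/mol at B3LYP-D3(BJ)/6-31G(d), 30.6 kcal/mol at ωB97X-D/6-311+G(d,p), 32.3 kcal/mol at ωB97X-D/def2-TZVP and 30.2 kcal/mol at ωB97M-V/def2-TZVP. Each of these values can then be set against the level of the geometries. Going from B3LYP-D3(BJ)/def2-SVP to B3LYP-D3(BJ)/6-31G(d)//B3LYP-D3(BJ)/def2-SVP, in electronic energy in the gas phase, lowers the barrier, counted from the complex of the two partners, by 2.1 kcal/mol. Next, going from B3LYP-D3(BJ)/def2-SVP to ωB97X-D/6-311+G(d,p)//B3LYP-D3(BJ)/def2-SVP, in electronic energy in the gas phase, raises the barrier, counted from the complex of the two partners, by 4.5 kcal/mol. Finally, going from B3LYP-D3(BJ)/def2-SVP to ωB97X-D/def2-TZVP//B3LYP-D3(BJ)/def2-SVP, in electronic energy in the gas phase, raises the barrier, counted from the complex of the two partners, by 6.2 kcal/mol.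

Where the step leads is the last question. The geometry level yields a reaction energy of -43.4 kcal/mol at B3LYP-D3(BJ)/def2-SVP in the gas phase, in electronic energy, between the minima at the two ends of the path. The step ends on a reaction energy of -44.8 kcal/mol at ωB97M-V/def2-TZVP//B3LYP-D3(BJ)/def2-SVP in the gas phase, in electronic energy, between the minima at the two ends of the path. The blind forecast of -36.0 kcal/mol for the reaction energy in electronic energy between the minima at the two ends of the path at ωB97M-V/def2-TZVP//B3LYP-D3(BJ)/def2-SVP in the gas phase turned out 8.8 kcal/mol too high.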